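Let us begin with what the forecaster could see: the structures, the bonds that change, and what was asked. It could see no number from the calculation. We put the reaction on the board: `C1[C@@H]2C[C@@H]([C@H]([N:3]1CCC[CH2:9][Br:7])C2)N([C@H]1C[C@@H](c2ccc(C)cc2)C1)Cc1cc(c(cc1)Br)Cl>>c1(cc(Cl)c(Br)cc1)CN([C@@H]1[C@H]2C[C@@H](C1)C[N+:3]12[CH2:9]CCC1)[C@H]1C[C@H](C1)c1ccc(cc1)C.[Br-:7]`. The drawing shows a cyclisation in which an amine drives out bromide from its own chain.

Reading the board, we find N3 carrying a chain of four carbons, with Br7 on the terminal carbon C9. N3-C9 forms and C9-Br7 breaks. The product has a formal positive charge on N3, and bromide is a separate ion. Its new ring has five members.

The forecaster reasoned that the cost of separating charge would set the barrier. It reasoned that the tether would help, since no association step should be needed. The forecaster thought that bromide would be a good leaving group, and it judged the trialkyl nitrogen a strong donor. The forecaster mistakenly took a linear approach at C9 to be out of reach in a five-membered closure, though a closure of this kind readily allows nearly linear backside attack, and so it thought that the angle there would bend. The forecaster concluded with one figure for the barrier.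

For the transition state the forecaster reasoned that charge would have to develop substantially, and it expected a strong stretch in C9-Br7. The forecaster pictured N3-C9 as fairly short, since the tether should push the nitrogen in. It thought that the attraction between the charges would pay only when the new bond was nearly made.

Now we go to the calculation. Both energies and geometries were produced by the neural network potential OrbMol v2. The measure is gas-phase electronic energy, from the path's first minimum, except where stated. How high is the climb? The calculation finds a barrier of 24.2 kcal/mol. The blind forecast of 24.0 kcal/mol for the barrier was 0.2 kcal/mol too low. The step carries an 8.1 kcal/mol reaction energy, between the minima at either end, the products lying together as an ion pair. A single initial conformer lies behind the barrier.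

How far have the two bonds changed at the saddle point? GFN2-xTB supplied the Wiberg bond orders. The transition state shows C9-Br7 with a bond order of 0.51 in the transition structure and N3-C9 with a bond order of 0.35.

Now we take the bond that breaks. The optimised structures give C9-Br7 at 1.96 Å in the path's first minimum, and beside it a C9-Br7 distance of 2.55 Å in the transition state. The guess of 2.60 Å for C9-Br7 turned out 0.05 Å too long.

The bond that forms comes next on the board. The calculation sets an N3-C9 distance of 1.52 Å at the path's product end beside N3-C9 measuring 2.02 Å at the saddle. The guess of 2.05 Å for N3-C9 ended up 0.03 Å too long. The potential was trained to match ωB97M-V in def2-TZVPD. The reaction energy is uphill only because nothing solvates the ions in the gas phase: in a polar solvent such a ring closure runs downhill, to the ammonium salt.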